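Notes to self, straight off the drawing. In `CC(=O)[C:5]1=[CH:2][CH2:12][CH2:13][CH:11]=[C:3]1C`, C12 and C13 are the two neighbouring methylene carbons of the ring, and each gives up one of its two hydrogens: H12 from C12, H13 from C13. The acetyl group sits on C5, two bonds from C12 by way of C2, and the methyl group sits on C3, two bonds from C13 by way of C11. In `N#C/[CH:1]=[CH:6]\C#N`, the alkene carbons C1 and C6 each carry one hydrogen and one cyano group, and the two cyano groups are cis across C1-C6. The product side is `CC(=O)[c:5]1[cH:2][cH:12][cH:13][cH:11][c:3]1C`, a benzene ring with the acetyl and methyl groups on neighbouring carbons, and `N#C[CH2:1][CH2:6]C#N`, the saturated dinitrile. As drawn, from left to right, this step is a transfer of two hydrogens from a dihydroarene to an alkene, drawn as one step.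

Two bonds form, H12-C1 and H13-C6, and each alkene carbon receives one hydrogen from the ring. Two bonds break, H12-C12 and C13-H13. C1-C6 drops to a single bond. In the ring, C12-C13 gains double-bond character, and C12-C2 and C13-C11 gain it as well. C3-C5, the single bond joining the two ring carbons that bear the groups, gains it too. C5-C2 and C11-C3, drawn double in the reactant, end up as bonds of the benzene ring.

Each reaction energy is the difference between the separate, relaxed molecules of the two sides: what the product side has, less what the reactant side has; throughout this class two molecules become two others; the level is B3LYP-D3(BJ)/def2-SVP in the gas phase, for geometries and harmonic frequencies too; 298.15 K, every species an ideal gas at 1 atm. The electronic reaction energy of this step, -38.7 kcal/mol, becomes -37.3 kcal/mol in free energy: the correction amounts to +1.4 kcal/mol. By itself the entropy term is +0.4 kcal/mol: no molecule is gained or lost, so little free motion is traded for vibration or back; the remaining +1.0 kcal/mol of the correction comes from zero-point energy and thermal enthalpy. For the 2,071 computed steps of whatever class in which two molecules become two others, the largest with 23 non-hydrogen atoms, the median correction is +1.9 kcal/mol, four in five from +0.1 kcal/mol to +3.7 kcal/mol; where no class is known, add 1.9 kcal/mol to the electronic reaction energy and keep a margin of 1.8 kcal/mol. A step run backwards has the opposite correction, though, so that estimate holds only for steps like those counted. Narrowed to this class (42 counted steps) the median correction is +1.2 kcal/mol and four in five fall between +0.2 kcal/mol and +1.7 kcal/mol; this step's own correction lies inside that range. The reaction energy in free energy of a further step of this class is estimated by its electronic reaction energy plus 1.2 kcal/mol, the margin being 1.0 kcal/mol, that range's farthest reach from its median; both margins are on the correction between the two kinds of energy, neither on the level's own error. For this step the coarser estimate is -36.8 kcal/mol, the computed value -37.3 kcal/mol: 0.5 kcal/mol away, inside the coarser rule's margin of 1.8 kcal/mol. With the class known, -38.7 kcal/mol plus 1.2 kcal/mol comes to -37.5 kcal/mol, which leaves 0.2 kcal/mol to the computed -37.3 kcal/mol, inside the class's margin of 1.0 kcal/mol; of the two the class's rule lands nearer.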